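`C=CC[N+:6](=[CH2:2])[O-:5].COC(=O)O[CH:1]=[CH2:8]>>C=CC[N:6]1[CH2:2][C@@H:1](OC(=O)OC)[CH2:8][O:5]1`

`C=CC[N+:6](=[CH2:2])[O-:5].C1CC1[CH:1]=[CH2:8]>>C=CC[N:6]1[CH2:2][C@H:1](C2CC2)[CH2:8][O:5]1`

Read from left to right, both reactions drawn here are of one class: each is a 1,3-dipolar cycloaddition of a nitrone to an alkene.

One group is swapped between the two drawings, and it sits on C1. The methoxycarbonyloxy member carries a methyl carbonate joined to C1 through oxygen; the cyclopropyl member carries a three-membered carbon ring joined to C1 through one of its ring carbons. The rest of the starting materials is the same. The nitrone in both has a positively charged N6 bearing an allyl group, a double bond from N6 to the methylene carbon C2, and a single bond from N6 to the negatively charged O5. The alkene has the substituted carbon C1 at one end and the bare methylene carbon C8 at the other. Two bonds form in both members: C2-C1 and O5-C8. C2-N6 drops to a single bond, and C1-C8 drops to a single bond. No bond breaks outright in the drawing, and the allyl double bond stays as drawn. The changed group therefore stands on an atom that takes on a new bond, C1, and C8 is next to it. Each product is a neutral saturated ring of five atoms, running O5, N6, C2, C1, C8 and back to O5. The allyl group stays on N6, and C1 is a stereocentre drawn with one configuration.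

The barriers are told in electronic energy, in the gas phase; at 1.0 kcal/mol or less a gap counts as too close to call; the zero of both barriers is the separated molecules; the energies at both levels rest on the geometries optimised at B3LYP-D3(BJ)/def2-SVP.

At B3LYP-D3(BJ)/def2-SVP one finds a barrier of 5.1 kcal/mol for the methoxycarbonyloxy member and of 9.1 kcal/mol for the cyclopropyl member; the methoxycarbonyloxy member's is the lower by 4.0 kcal/mol.

At B3LYP-D3(BJ)/def2-TZVP the barrier is 10.9 kcal/mol for the methoxycarbonyloxy member and 14.0 kcal/mol for the cyclopropyl member, a gap of 3.1 kcal/mol with the methoxycarbonyloxy member as the lower.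

The methoxycarbonyloxy member's barrier moves by +5.8 kcal/mol from B3LYP-D3(BJ)/def2-SVP to B3LYP-D3(BJ)/def2-TZVP, the cyclopropyl member's by +4.9 kcal/mol; with its sign, as the cyclopropyl member's barrier less the methoxycarbonyloxy member's, the gap reads +4.0 kcal/mol and then +3.1 kcal/mol: a move of 0.9 kcal/mol.

With 161 pairs of 208 reactions of this class counted, a gap moves by 0.4 kcal/mol in the median where a barrier moves by 5.1 kcal/mol (sizes alone), and by 0.9 kcal/mol or less in eight pairs of ten; among the 97 pairs with a called gap at B3LYP-D3(BJ)/def2-SVP the order is the same at B3LYP-D3(BJ)/def2-TZVP for 81, the other way round for 2 and too close to call for 14; this pair is one of those counted.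

As for a further pair of this class, carry the gap over from B3LYP-D3(BJ)/def2-SVP to B3LYP-D3(BJ)/def2-TZVP unchanged and allow 0.9 kcal/mol, which covers eight cases of ten; the barriers themselves move at least twice as far: 5.1 kcal/mol in the median against 0.4 kcal/mol; the 0.9 kcal/mol comes from the spread of the gaps' moves and holds nothing of the error of either level.

The gap of this pair moves by 0.9 kcal/mol, which lies within the 0.9 kcal/mol of eight in ten; the pair's order holds: the methoxycarbonyloxy member has the lower barrier at B3LYP-D3(BJ)/def2-SVP and at B3LYP-D3(BJ)/def2-TZVP.

How often such an estimate holds was counted on some computed cases of the class; for further cases it may hold less often.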